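Notes to self on this step, frontier orbitals up front. Partner A is `[CH:8]#[C:5]c1cc(F)cc(F)c1`, which bears C5 and C8, and partner B is `[BH:4]1OCCO1`, which bears H4 and B4. For partner A the calculation places the HOMO of partner A at -7.0 eV at B3LYP-D3(BJ)/def2-SVP and the LUMO of partner A at -1.5 eV at B3LYP-D3(BJ)/def2-SVP. Partner B has the HOMO of partner B at -7.8 eV at B3LYP-D3(BJ)/def2-SVP and the LUMO of partner B at 0.8 eV at B3LYP-D3(BJ)/def2-SVP. Which pairing of filled and empty orbitals sits closer? Across the pair, the gap from the HOMO of partner B to the LUMO of partner A at B3LYP-D3(BJ)/def2-SVP, 6.2 eV, is smaller than the gap from the HOMO of partner A to the LUMO of partner B at B3LYP-D3(BJ)/def2-SVP, 7.8 eV.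

Now the drawn step in full: `Fc1cc(F)cc([C:5]#[CH:8])c1.C1CO[BH:4]O1>>Fc1cc(F)cc(/[CH:5]=[CH:8]/[B:4]2OCCO2)c1`. The step drawn here, read from left to right, is a hydroboration of an alkyne by a free monomeric borane, boron and hydrogen adding to one side over four centres.

Reading the structures: partner A is a terminal alkyne, with C8 at the open end carrying its own hydrogen and C5 attached to the benzene ring. That ring carries two fluorines, each meta to the alkyne. Partner B is a five-membered ring of boron, two oxygens and two carbons. B4 carries H4. Two bonds form, C8-B4 and C5-H4, and B4-H4 breaks. C8-C5 goes from triple to double in the drawing. H4 ends up on the carbon bearing the ring, and boron ends up on the terminal carbon.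

Open questions. Is there one event here, or does something sit in between? How far has each bond come at the saddle point? What does it cost to bend each partner into shape? Where does the step end?

On the first of these, the path runs in one stage. The optimised saddle point has a single imaginary frequency of 657i cm-1, along with lengths of 1.77 Å for C8-B4 and 1.70 Å for C5-H4 and 1.27 Å for B4-H4 at the transition state. For comparison, the ends of the path have B4-H4 measuring 1.20 Å at the reactant end of the path, then C8-B4 measuring 1.55 Å at the product end of the path and C5-H4 measuring 1.10 Å.

What moves in that mode? Of the stretching of the three forming and breaking bonds in the imaginary mode, C5-H4 makes up 81%.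

Next, how far along is each bond? Here the bond orders are of Wiberg's kind, in the IAO basis and the charges are IAO charges, at B3LYP-D3(BJ)/def2-SVP. Which of the two new bonds has come further? The bond order of C8-B4 at the transition state, 0.52, is larger than that of C5-H4, 0.16, and at the transition state, C5-H4 is less advanced than C8-B4. In terms of progress, C8-B4 has made 51% of its change in bond order at the transition state, C5-H4 has made 17% of its change in bond order, and B4-H4 has made 31% of its change in bond order. Where on the path does that put the saddle point? The three forming and breaking bonds have made 33% of their change in bond order on average, and the transition state is early.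

Does charge build up on the reacting carbon that takes H4? C5 starts with a charge of -0.03 e on C5 at the reactant end of the path, next to a charge of 0.12 e on C5 at the transition state. On boron, B4 starts with a charge of 0.36 e on B4 at the reactant end of the path, next to a charge of 0.35 e on B4 at the transition state.

Now the energies. For these, the setting, unless another is named: electronic energy, PBE0-D3(BJ)/def2-SVP//B3LYP-D3(BJ)/def2-SVP, the gas phase, with a barrier measured from the complex of the two partners. How high is the climb? The calculation gives a barrier that comes to 33.7 kcal/mol above the complex of the two partners, in electronic energy at PBE0-D3(BJ)/def2-SVP//B3LYP-D3(BJ)/def2-SVP in the gas phase.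

Which partner pays for the bending? Here the electronic distortion energy of partner B at B3LYP-D3(BJ)/def2-SVP in the gas phase, 26.3 kcal/mol, is larger than that of partner A, 9.8 kcal/mol. Splitting the climb into its parts, the 9.8 kcal/mol of electronic energy to distort partner A, the 26.3 kcal/mol of electronic energy to distort partner B and the electronic interaction energy of -2.8 kcal/mol between them add up to the barrier of 33.3 kcal/mol in electronic energy above the separated molecules at B3LYP-D3(BJ)/def2-SVP in the gas phase.

And the end of the step: the path closes with a -52.4 kcal/mol reaction energy between the minima at the two ends of the path, in electronic energy at PBE0-D3(BJ)/def2-SVP//B3LYP-D3(BJ)/def2-SVP in the gas phase.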